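Two new bonds have to be made in `CC(C)/[CH:3]=[S+:4]/[O-:9].Fc1cc(F)cc([C:1]#[CH:8])c1>>CC(C)[C@H:3]1[S:4][O:9][CH:8]=[C:1]1c1cc(F)cc(F)c1`: C3-C1, which joins the carbon bearing the isopropyl group to the alkyne carbon bearing the difluorophenyl ring, and O9-C8, which joins the oxygen to the terminal alkyne carbon. Neither of the remaining changes is drawn as a bond lost outright: C3-S4 drops to a single bond, and C1-C8, a triple bond on the left, is a double bond on the right. The formal charges on S4 and O9 are gone in the product, and C3, S4, O9, C8 and C1 make up a ring of five atoms. As drawn, from left to right, this step is a 1,3-dipolar cycloaddition of a sulfine (a thiocarbonyl oxide) to an alkyne.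

A single saddle point lies between these structures. How high is it, and which of its possible numbers carries the name of barrier? How far apart do the kinds of energy place it? What do other levels of theory and a surrounding solvent make of it? A number needs a convention before it can be read: energies are given in electronic energy at ωB97M-V/def2-TZVP//B3LYP-D3(BJ)/def2-SVP in the gas phase, unless something else is named, and a barrier is counted from the separated molecules. For this saddle point the calculation gives a barrier of 20.3 kcal/mol in electronic energy above the separated molecules at ωB97M-V/def2-TZVP//B3LYP-D3(BJ)/def2-SVP in the gas phase.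

The ladder of kinds of energy starts from this bare electronic value. Its first rung carries a barrier of 21.1 kcal/mol in electronic energy with zero-point energy above the separated molecules at ωB97M-V/def2-TZVP//B3LYP-D3(BJ)/def2-SVP in the gas phase. The second rung carries a barrier of 20.8 kcal/mol in enthalpy above the separated molecules at ωB97M-V/def2-TZVP//B3LYP-D3(BJ)/def2-SVP in the gas phase. On the third rung stands a barrier of 33.5 kcal/mol in free energy (harmonic, 1 atm) above the separated molecules at ωB97M-V/def2-TZVP//B3LYP-D3(BJ)/def2-SVP in the gas phase. The fourth rung holds a barrier of 35.0 kcal/mol in free energy (low modes after Grimme, 1 atm) above the separated molecules at ωB97M-V/def2-TZVP//B3LYP-D3(BJ)/def2-SVP in the gas phase. The standard state of a free energy is the reference concentration of each dissolved species to which that free energy refers. Changing that reference gives a barrier of 31.6 kcal/mol in free energy (harmonic, 1 M) above the separated molecules at ωB97M-V/def2-TZVP//B3LYP-D3(BJ)/def2-SVP in the gas phase. The same change on the fourth rung gives a barrier of 33.1 kcal/mol in free energy (low modes after Grimme, 1 M) above the separated molecules at ωB97M-V/def2-TZVP//B3LYP-D3(BJ)/def2-SVP in the gas phase.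

The kind of energy now stays fixed, and the method varies over the same structures. On the geometries optimised at B3LYP-D3(BJ)/def2-SVP, the saddle point's and those of the minima on both sides, the barrier in electronic energy above the separated molecules in the gas phase comes to 8.9 kcal/mol at B3LYP-D3(BJ)/def2-SVP, 19.6 kcal/mol at B3LYP/6-31G(d), 16.4 kcal/mol at PBE0-D3(BJ)/def2-TZVP and 20.3 kcal/mol at ωB97M-V/def2-TZVP. In electronic energy in the gas phase, the change from B3LYP-D3(BJ)/def2-SVP to B3LYP/6-31G(d)//B3LYP-D3(BJ)/def2-SVP raises the barrier, counted from the separated molecules, by 10.7 kcal/mol. In electronic energy in the gas phase, the change from B3LYP-D3(BJ)/def2-SVP to PBE0-D3(BJ)/def2-TZVP//B3LYP-D3(BJ)/def2-SVP raises the barrier, counted from the separated molecules, by 7.5 kcal/mol.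

Two solvents remain, each treated with two continuum models. Going from the gas phase to a conductor-like polarizable continuum model of acetonitrile at B3LYP-D3(BJ)/def2-SVP, in electronic energy, raises the barrier, counted from the separated molecules, by 3.4 kcal/mol, and going from the gas phase to the SMD (solvation model based on density) continuum model of acetonitrile at B3LYP-D3(BJ)/def2-SVP, in electronic energy, raises the barrier, counted from the separated molecules, by 3.1 kcal/mol. Going from the gas phase to a conductor-like polarizable continuum model of toluene at B3LYP-D3(BJ)/def2-SVP, in electronic energy, raises the barrier, counted from the separated molecules, by 1.9 kcal/mol, and going from the gas phase to the SMD (solvation model based on density) continuum model of toluene at B3LYP-D3(BJ)/def2-SVP, in electronic energy, raises the barrier, counted from the separated molecules, by 2.2 kcal/mol.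

The step shows a reaction energy of -58.5 kcal/mol in electronic energy between the minima at the two ends of the path at B3LYP-D3(BJ)/def2-SVP in the gas phase. It also shows a reaction energy of -47.8 kcal/mol in electronic energy between the minima at the two ends of the path at ωB97M-V/def2-TZVP//B3LYP-D3(BJ)/def2-SVP in the gas phase.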